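I have one step in front of me: `C[C@@H](C/C=C/C(=O)N([C@@H](C[C@@H](C(Cl)(Cl)Cl)C)[C:7](=O)[O-:2])C)C(Cl)(Cl)Cl.[CH3:1][Cl:6]>>N([C@H]([C:7]([O:2][CH3:1])=O)C[C@H](C)C(Cl)(Cl)Cl)(C)C(/C=C/C[C@H](C)C(Cl)(Cl)Cl)=O.[Cl-:6]`.

The forecaster thought of the methyl carbon on seeing this. It reasoned that C1 bore only hydrogens and that O2 would reach it with ease.

I read the labels for myself. C1 is the methyl carbon, bonded to Cl6. O2 sits on C7, the carboxylate carbon. O2-C1 forms. C1-Cl6 breaks. As drawn, the step is a substitution of halide by a carboxylate.

Now the barrier. The forecaster reasoned that the anion and the polar chloromethane would attract each other strongly. It expected the electronic energy of the saddle point to lie close to that of the separated partners. The forecaster judged a carboxylate to be a weak nucleophile with its charge spread out. It argued that this large substrate could stabilise that charge within itself. It reasoned that this internal stabilisation would raise the barrier somewhat. The forecaster assumed that bringing two separate molecules together would cost free energy through lost translational and rotational entropy. It concluded that these parts would combine into the barrier.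

The bonds come next in that reasoning. The forecaster reasoned that a strong ester bond would form and that chloride would be a stable anion. It expected a transition state slightly early to central. It expected C1-Cl6 to stretch beyond its normal length. It also expected O2-C1 to stay long beside the finished ester.

I turn to the calculation. The source of the structures and energies is OrbMol v2, a neural network potential. Counting starts at the separated molecules, with gas-phase free energy (low modes treated after Grimme, 298 K, 1 atm), save where noted.

I begin with the height of the step. The computation gives a barrier that comes to 19.0 kcal/mol. The blind forecast of 19.0 kcal/mol for the barrier was right to the printed digit. For the whole step I note a reaction energy that comes to 8.0 kcal/mol between the isolated, relaxed molecules of both sides. The path started from one starting conformer.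

I move on to the bonds. GFN2-xTB provided both the charges and the Wiberg bond orders. The transition state has O2-C1 with a bond order of 0.36 in the transition structure and C1-Cl6 with a bond order of 0.52, with C7-O2 with a bond order of 1.40. I check the charge on each partner as well. The substrate has given up charge at the transition state, and the chloromethane has taken up charge at the transition state.

I commit to the lengths now, one bond at a time. I take the breaking bond C1-Cl6. The reactant shows a C1-Cl6 length of 1.81 Å at the path's start. The saddle point shows C1-Cl6 of length 2.27 Å in the transition structure. The guess of 2.13 Å for C1-Cl6 came out 0.14 Å too short.

Then the forming bond O2-C1. The product has an O2-C1 separation of 1.44 Å at the product end of the path. The saddle point has O2-C1 of length 1.98 Å in the transition structure. The guess of 2.02 Å for O2-C1 ended up 0.04 Å too long. The potential imitates ωB97M-V in def2-TZVPD. The uphill reaction energy belongs to the gas phase, where nothing solvates the small halide ion; in a polar solvent such an alkylation as a rule runs downhill.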